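A bond has to be made and a bond broken in `C/[N:3]=[N:1]/[O:2][CH:6](C)C>>C/[N:3]=[N+:1](/[O-:2])[CH:6](C)C`: C6-N1 forms, and C6-O2 breaks. The bonds that change in this step: a carbon-nitrogen bond forms and a carbon-oxygen bond breaks; the members of its class, steps that start from one molecule, drawn from two public data sets and recomputed here, share this pattern. Membership goes by the changing bonds and by which of them share an atom, not by what else the molecule bears; the largest member has 10 non-hydrogen atoms. The reactant is an open chain. A methyl group sits on N3, N3 is double-bonded to N1, and N1 is singly bonded to O2. O2 carries the isopropyl group through C6, the carbon that bears one hydrogen and two methyl groups. The methyl group on N3 and O2 on N1 are drawn trans to each other across the nitrogen-nitrogen double bond. The isopropyl group moves from O2 to N1, attached through C6 at both ends of the step. At the saddle point three of the four labelled atoms form a ring, and the remaining labelled atom lies outside it. The product is an azoxy compound: N1 now bears the isopropyl group through the new bond to C6, beside O2 and N3, and carries a formal positive charge, and O2, bonded to N1 alone, carries a formal negative charge. Electronic energies in the gas phase, barriers from the minimum at the reactant end of the path; both levels on geometries from B3LYP-D3(BJ)/def2-SVP. From B3LYP/def2-SVP to B3LYP-D3(BJ)/def2-SVP this step's barrier goes from 67.5 kcal/mol to 66.1 kcal/mol: by -1.4 kcal/mol. That move has a median of -0.8 kcal/mol in its class (120 steps computed alike) and runs from -1.8 kcal/mol to -0.2 kcal/mol in eight of ten: this step lies inside that span. A median move of -0.8 kcal/mol is less than the scatter around it: the allowance counts for more than the median; the barrier at B3LYP-D3(BJ)/def2-SVP of a next step computed alike is estimated by its barrier at B3LYP/def2-SVP with the class's median added, give or take 1.0 kcal/mol: the sum lay that near in eight of ten or more of the steps counted. Taken as it is, this step's barrier at B3LYP/def2-SVP misses the one at B3LYP-D3(BJ)/def2-SVP by 1.4 kcal/mol; with the median added the sum reads 66.7 kcal/mol and misses by 0.6 kcal/mol: within the allowance. This step is itself among the 120 steps counted.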